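The drawn reaction `C=C/[CH:2]=[N+:7](/C)[O-:6].C[C:8](C)=[CH:4][N+](=O)[O-]>>C=C[C@H:2]1[N:7](C)[O:6][C@H:4]([N+](=O)[O-])[C:8]1(C)C` joins `C=C/[CH:2]=[N+:7](/C)[O-:6]`, which bears an ethenyl group on C2 and a methyl group on N7, to `C[C:8](C)=[CH:4][N+](=O)[O-]`, which bears two methyl groups on C8 and a nitro group on C4. The second member is the same reaction with a trifluoromethyl group in place of the nitro group, on the alkene `C[C:8](C)=[CH:4]C(F)(F)F`. Nothing else differs between the two. The group that varies stands directly on a reacting atom: O6-C4 forms at C4, and C2-C8 forms at the neighbouring carbon C8, which carries the two methyl groups. The two new bonds close a five-membered ring containing C2, N7, O6, C4 and C8.

The forecaster reasoned that the nitro group would pull electron density out of the alkene and lower its empty orbital. It reasoned that the C2-C8 bond would then be easier to form despite the two methyl groups. The forecaster thought that a trifluoromethyl group would withdraw only inductively and leave the alkene weakly polarized. The forecaster concluded that the nitro member would have the lower barrier, and it guessed a definite size for the gap.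

The level is ωB97M-V/def2-TZVP//B3LYP-D3(BJ)/def2-SVP in the gas phase, the energies are given in electronic energy and a barrier is counted from the separated molecules, unless something else is named. The blind forecast that the nitro member would have the lower barrier holds: the barrier in electronic energy above the separated molecules at ωB97M-V/def2-TZVP//B3LYP-D3(BJ)/def2-SVP in the gas phase for the trifluoromethyl member, 20.4 kcal/mol, is higher than that for the nitro member, 18.4 kcal/mol. Now the size of the separation. The blind forecast of 6.0 kcal/mol for the gap by which the nitro member would lie below the other, both barriers taken in electronic energy above the separated molecules at ωB97M-V/def2-TZVP//B3LYP-D3(BJ)/def2-SVP in the gas phase, came out 4.0 kcal/mol too large. In the calculation, the barrier in electronic energy above the separated molecules at ωB97M-V/def2-TZVP//B3LYP-D3(BJ)/def2-SVP in the gas phase of the nitro member lies 2.0 kcal/mol below that of the trifluoromethyl member.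

What remains is a look at the two transition states. Charges are IAO charges and bond orders are Wiberg bond orders in the IAO basis, at B3LYP-D3(BJ)/def2-SVP. The varied group stands on C4. Its immediate surroundings are the place to begin, with the charge on that atom. The charge on C4 at the transition state of the nitro member, -0.03 e, is more positive than that at the transition state of the trifluoromethyl member, -0.12 e. At O6, the atom that bonds to C4, the calculation has a charge of -0.37 e on O6 at the transition state of the nitro member beside a charge of -0.39 e on O6 at the transition state of the trifluoromethyl member. The two members are about the same in the share of its change in bond order that O6-C4 has made, the charge on C2 and the charge on C8, all at the transition state.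

The neighbouring carbon C8 carries the two methyl groups in both members. The bond that closes there is C2-C8. The share of its change in bond order that C2-C8 has made at the transition state of the trifluoromethyl member, 45%, is smaller than that at the transition state of the nitro member, 51%. Within the trifluoromethyl member the two new bonds can be compared directly: at the transition state of the trifluoromethyl member, C2-C8 and O6-C4 are about equally far along. For the position along the path, the transition state is central in both members. At the end of the step stands the ring, and the reaction energy in electronic energy between the separate, relaxed molecules of the two sides at ωB97M-V/def2-TZVP//B3LYP-D3(BJ)/def2-SVP in the gas phase for the nitro member, -33.7 kcal/mol, is lower than that for the trifluoromethyl member, -28.3 kcal/mol. Finally, the barrier in electronic energy above the separated molecules at B3LYP-D3(BJ)/def2-SVP in the gas phase for the trifluoromethyl member, 14.6 kcal/mol, and that for the nitro member, 13.8 kcal/mol, are about the same.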